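`CC[C:2](/[CH:5]=[N:1]/CC#N)=[N+:6]=[N-:4]`

You have one bond to make in this step, N1-N4, and you can read it off the reaction `CC[C:2](/[CH:5]=[N:1]/CC#N)=[N+:6]=[N-:4]>>CC[c:2]1[cH:5][n:1](CC#N)[n:4][n:6]1`. As drawn, from left to right, this step is a ring closure of an alpha-diazoimine to a 1,2,3-triazole. Nothing has to be broken outright: every pair of atoms joined in the reactant is still joined in the product.

Look at the left-hand side. C2 carries an ethyl group and the diazo unit, in which N6 stands in the middle with its formal positive charge and N4 stands at the end with its formal negative charge. C2 is also bonded to C5, a carbon with one hydrogen, and C5 is double-bonded to N1, the imine nitrogen, which carries the cyanomethyl group. Follow the chain from N1 through C5, C2 and N6 to N4: joining its two ends closes the ring.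

Now the right-hand side. The ring there holds five atoms, two carbons and three nitrogens. The ethyl group stays on C2, the cyanomethyl group stays on N1 and the hydrogen stays on C5. In the ring as drawn, C5-C2 rises to a double bond, and N1-C5 and C2-N6 drop to single bonds. The formal charges on N6 and N4 are gone.

You need two conventions to follow the path. Bond orders are Wiberg bond orders in the IAO basis. Unless something else is named, barriers are counted from the minimum at the reactant end of the path and given in electronic energy, in the gas phase, at B3LYP-D3(BJ)/def2-SVP.

Look at the atoms N1 and N4. In the calculation, 25% into the stretch of the path in which the bonds change, the electronic energy at B3LYP-D3(BJ)/def2-SVP in the gas phase stands at 8.5 kcal/mol above the minimum at the reactant end of the path; N1-N4 is 2.32 Å long (bond order 0.27).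

Where, on the way to the closed N1-N4 bond, does the transition state lie? The transition state lies at 36% of the stretch of the path in which the bonds change.

How high is the barrier to closing N1-N4? The calculation gives an 8.8 kcal/mol barrier above the minimum at the reactant end of the path, in electronic energy at B3LYP-D3(BJ)/def2-SVP in the gas phase. Beside it stands a 10.5 kcal/mol barrier above the minimum at the reactant end of the path, in electronic energy at ωB97M-V/def2-TZVP//B3LYP-D3(BJ)/def2-SVP in the gas phase.

How far has the change around N1-N4 come at the transition state? Judged by how far the bond change has come at the transition state, 24% (under 40% early, over 60% late), the transition state is early; the per cent of the stretch says where it lies on the way, which is another measure.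

Where along the stretch does N1-N4 reach the middle of its change? N1-N4 is half changed at 62% of the stretch of the path in which the bonds change. Along the path the bonds change in one stage.

Look again at N1-N4. On the computed path, 99% into the stretch of the path in which the bonds change, the electronic energy at B3LYP-D3(BJ)/def2-SVP in the gas phase stands at 11.2 kcal/mol below the minimum at the reactant end of the path; N1-N4 is 1.42 Å long (bond order 1.16).

From the point at 99% of that stretch the energy has 8.0 kcal/mol yet to fall to the minimum at the product end of the path. For the whole step, the calculation arrives at a -19.2 kcal/mol reaction energy between the minima at the two ends of the path, in electronic energy at B3LYP-D3(BJ)/def2-SVP in the gas phase.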